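Two bonds have to be made in `O=[N+]([O-])c1cccc([C:8]#[N+:6][O-:4])c1.N#C[C:1]#[C:2]C#N>>N#C[c:1]1[c:8](-c2cccc([N+](=O)[O-])c2)[n:6][o:4][c:2]1C#N`: C8-C1 and O4-C2. No bond is drawn as breaking outright, and the atoms that are joined on the left stay joined on the right. On the left, C8 is triply bonded to N6, and N6 is bonded to O4, with a formal positive charge on N6 and a formal negative charge on O4. C8 also carries a benzene ring bearing a nitro group. In the other molecule, C1 and C2 are joined by a triple bond, and each carries a cyano group. On the right, C1, C8, N6, O4 and C2 make up a five-membered ring, and the cyano groups and the nitro-bearing benzene ring keep their places on it. The step drawn here, read from left to right, is a 1,3-dipolar cycloaddition of a nitrile oxide to an alkyne.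

The saddle point of this step and the minima on both sides were optimised at B3LYP-D3(BJ)/def2-SVP, in gas phase, and at the saddle point the reacting atoms form a ring of five atoms. Each further level below is a single point on those geometries. How high is the barrier, what is the reaction energy, and how far do these numbers differ from level to level? Unless something else is named, an energy here is an electronic energy at B3LYP-D3(BJ)/def2-SVP in the gas phase and a barrier is counted from the separated molecules. The calculation finds a barrier that comes to 9.1 kcal/mol above the separated molecules, in electronic energy at B3LYP-D3(BJ)/def2-SVP in the gas phase. For the two sides of the step, it has a reaction energy of -73.7 kcal/mol between the separate, relaxed molecules of the two sides, in electronic energy at B3LYP-D3(BJ)/def2-SVP in the gas phase.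

The first single point is B3LYP/def2-SVP, with the dispersion term left out. This level returns a barrier that comes to 16.7 kcal/mol above the separated molecules, in electronic energy at B3LYP/def2-SVP//B3LYP-D3(BJ)/def2-SVP in the gas phase. Its figure for the two sides is a reaction energy of -66.3 kcal/mol between the separate, relaxed molecules of the two sides, in electronic energy at B3LYP/def2-SVP//B3LYP-D3(BJ)/def2-SVP in the gas phase. At B3LYP-D3(BJ)/def2-SVP, in electronic energy, the D3(BJ) dispersion term lowers the barrier, counted from the separated molecules, by 7.6 kcal/mol.

What happens when the basis set changes? The next two single points keep the functional and the dispersion term. The first of them returns a barrier that comes to 7.2 kcal/mol above the separated molecules, in electronic energy at B3LYP-D3(BJ)/6-31G(d)//B3LYP-D3(BJ)/def2-SVP in the gas phase. Beside it stands a reaction energy of -77.3 kcal/mol between the separate, relaxed molecules of the two sides, in electronic energy at B3LYP-D3(BJ)/6-31G(d)//B3LYP-D3(BJ)/def2-SVP in the gas phase. With B3LYP-D3(BJ)/def2-SVP as the reference, B3LYP-D3(BJ)/6-31G(d)//B3LYP-D3(BJ)/def2-SVP gives a barrier, counted from the separated molecules, that is 1.9 kcal/mol lower, in electronic energy in the gas phase. The second returns a barrier that comes to 10.8 kcal/mol above the separated molecules, in electronic energy at B3LYP-D3(BJ)/def2-TZVP//B3LYP-D3(BJ)/def2-SVP in the gas phase. Beside that stands a reaction energy of -69.3 kcal/mol between the separate, relaxed molecules of the two sides, in electronic energy at B3LYP-D3(BJ)/def2-TZVP//B3LYP-D3(BJ)/def2-SVP in the gas phase. With B3LYP-D3(BJ)/def2-SVP as the reference, B3LYP-D3(BJ)/def2-TZVP//B3LYP-D3(BJ)/def2-SVP gives a barrier, counted from the separated molecules, that is 1.7 kcal/mol higher, in electronic energy in the gas phase.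

And with another functional? The last single point keeps the basis set of the one before it. Here the calculation has a barrier that comes to 11.1 kcal/mol above the separated molecules, in electronic energy at ωB97M-V/def2-TZVP//B3LYP-D3(BJ)/def2-SVP in the gas phase. With it comes a reaction energy of -82.4 kcal/mol between the separate, relaxed molecules of the two sides, in electronic energy at ωB97M-V/def2-TZVP//B3LYP-D3(BJ)/def2-SVP in the gas phase. With B3LYP-D3(BJ)/def2-SVP as the reference, ωB97M-V/def2-TZVP//B3LYP-D3(BJ)/def2-SVP gives a barrier, counted from the separated molecules, that is 2.0 kcal/mol higher, in electronic energy in the gas phase.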